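`C[C:7](=[O:9])[N:3](c1ccncc1)[Si:2](C)(C)C>>C/[C:7]([O:9][Si:2](C)(C)C)=[N:3]\c1ccncc1`

`CCC[N:3]([C:7](C)=[O:9])[Si:2](C)(C)C>>CCC/[N:3]=[C:7](\C)[O:9][Si:2](C)(C)C`

Read from left to right, both reactions drawn here are of one class: each is a 1,3-shift of a silyl group from nitrogen to oxygen.

The single change between the two structures is the group on N3: a pyridine ring in the 4-pyridyl member and an unbranched chain of three carbons in the propyl member. Each reactant is an acetamide. C7 carries a methyl group, a double bond to O9 and a single bond to N3, and N3 also carries a trimethylsilyl group through Si2. In the 4-pyridyl member, N3 is bonded to the ring carbon para to the ring nitrogen of a six-membered ring. In the propyl member, N3 is bonded to the terminal carbon of the chain. In both reactions, Si2-O9 forms and Si2-N3 breaks. In the same step, N3-C7 rises to a double bond and C7-O9 drops to a single bond. The varied group sits directly on N3, an atom that gains and loses bonds in the reaction, and it stays attached there throughout. Each product is a trimethylsilyl imidate: C7 bears the methyl group, O9 bears the silyl group, and N3 is bonded only to C7 and the varied group.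

No structure is optimised anew for either level: the geometries are those of B3LYP-D3(BJ)/def2-SVP; a barrier means, for both members, the height above the reactant at its lowest located minimum; which barrier is the lower is said only for gaps over 1.0 kcal/mol; the numbers compared are electronic energies in the gas phase.

The barriers at B3LYP-D3(BJ)/def2-SVP are 16.7 kcal/mol for the 4-pyridyl member and 18.0 kcal/mol for the propyl member; the 4-pyridyl member's is the lower by 1.3 kcal/mol.

For the 4-pyridyl member the barrier at ωB97M-V/def2-TZVP is 15.2 kcal/mol, for the propyl member it is 15.8 kcal/mol: the two lie 0.6 kcal/mol apart, too close to call.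

Between B3LYP-D3(BJ)/def2-SVP and ωB97M-V/def2-TZVP the two barriers move by -1.5 kcal/mol (the 4-pyridyl member) and -2.2 kcal/mol (the propyl member); the gap, the propyl member's barrier less the 4-pyridyl member's, goes from +1.3 kcal/mol to +0.6 kcal/mol: a move of 0.7 kcal/mol.

Across 244 counted pairs of 171 reactions in this class, 2.1 kcal/mol is the median size of a barrier's move and 0.4 kcal/mol that of a gap's; eight of ten gaps move by 0.8 kcal/mol or less; counted over the 162 pairs whose gap is called at B3LYP-D3(BJ)/def2-SVP: the same order at ωB97M-V/def2-TZVP in 134, the other order in none, too close to call in 28; this pair is one of those counted.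

When a further pair of the class is taken up, take the gap at B3LYP-D3(BJ)/def2-SVP as the estimate of the gap at ωB97M-V/def2-TZVP, usually to within 0.8 kcal/mol; a barrier by itself moves by 2.1 kcal/mol in the median, at least twice as far as a gap (0.4 kcal/mol); what is counted is how the change of level carries through a pair, not the error of either level.

This pair's gap moves by 0.7 kcal/mol, within the 0.8 kcal/mol that eight of ten keep; the 4-pyridyl member has the lower barrier at B3LYP-D3(BJ)/def2-SVP; at ωB97M-V/def2-TZVP the two are too close to call.

How often such an estimate holds was counted on some computed cases of the class; for further cases it may hold less often.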